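The forecaster could see the structures and which bonds change, and it could see no number of the calculation. The reaction as drawn is `CCOC(=O)c1cc2c(CN3CCCC3)c([O-])c(OC)cc2nc1C[S@+:7](c1ccccn1)[O-:1].[CH3:2][Br:9]>>CCOC(=O)c1cc2c(CN3CCCC3)c([O-])c(OC)cc2nc1C[S@+:7](c1ccccn1)[O:1][CH3:2].[Br-:9]`.

In the substrate S7 bears O1, a pyridyl ring and a methylene group on a quinoline ring. In the bromomethane C2 bears Br9. O1-C2 forms and C2-Br9 breaks, and Br9 stands alone as bromide in the products.

As drawn, the step is an SN2 attack on an alkyl halide by an anion.

How high should this barrier be? The forecaster reasoned that O1 was a weaker nucleophile than a free anion because the positive sulfur beside it held its charge. It thought the pyridyl and quinoline rings would reduce that donor power further. The forecaster expected the remote phenoxide to help O1 donate somewhat, and it expected that charge to repel the departing bromide. Local attraction from the sulfonium centre should partly compensate. The forecaster concluded that the barrier should lie below that of a plain neutral sulfoxide and above that of an anionic nucleophile.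

What should the transition state look like? The forecaster expected it to be somewhat late because bromide would have to be well developed before the weak nucleophile was rewarded. C2-Br9 should be stretched there, and O1-C2 should be long compared with a finished bond.

Now the calculation. The origin of both geometries and energies is OrbMol v2, a neural network potential. Barriers start from the partners' complex, in gas-phase electronic energy, except where stated.

For this step the computation gives a barrier that comes to 29.6 kcal/mol. The blind guess of 25.0 kcal/mol for the barrier ended up 4.6 kcal/mol too low. The path was traced from a single starting conformer.

What is the geometry at C2? The saddle point has O1-C2-Br9 at 175° in the transition structure.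

Where has the charge gone? GFN2-xTB gave charges and Wiberg bond orders. The substrate has given up charge at the transition state, and the bromomethane has taken up charge at the saddle point.

How much of each bond is present at the saddle point? The optimised structure has O1-C2 with a bond order of 0.46 in the transition state and C2-Br9 with a bond order of 0.42. Next to them stands S7-O1 with a bond order of 1.50.

What of the distance O1-C2? The transition state shows O1-C2 at 1.81 Å at the saddle. The forecast of 1.95 Å for O1-C2 lay 0.14 Å too long. Beside it stands an O1-C2 distance of 1.48 Å at the product end of the path.

Then C2-Br9. The reactant shows C2-Br9 measuring 1.95 Å at the path's reactant end, and the saddle point shows C2-Br9 of length 2.63 Å at the saddle point. The guess of 2.45 Å for C2-Br9 was 0.18 Å too short. The potential stands in for ωB97M-V with def2-TZVPD.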